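Look at the drawing and you see an acetyl group on oxygen at one end of a two-carbon chain and a cyclobutane ring at the other end: `C[C:7](=[O:9])[O:1][CH2:5][CH2:3]C1CCC1>>C[C:7]([OH:9])=[O:1].C1CC([CH:3]=[CH2:5])C1`. As drawn, from left to right, this step is an ester pyrolysis (syn elimination of an acid from a carboxylic or carbonic ester).

The starting material is a plain acetate ester. C7 is its carbonyl carbon, and it carries a methyl group, the double-bonded oxygen O9 and the single-bonded ester oxygen O1. O1 joins C7 to C5, a methylene carbon with two hydrogens and nothing else on it beyond its bond to C3. C3 is a second methylene carbon. It carries the cyclobutyl group directly, through one ring carbon, and two hydrogens, one of them named H3. The hydrogen that moves and the cyclobutyl group therefore share a carbon, and that carbon stands next to the one bearing the ester oxygen.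

Three reacting atoms belong to the acid end, O9, C7 and O1, and three to the alkyl end, C5, C3 and H3. At the saddle point these reacting atoms form a ring of six atoms. H3 passes from carbon to oxygen: H3-C3 breaks and H3-O9 forms. C5-O1 breaks as well. C3-C5 rises to a double bond. At the acid end, O1-C7 rises to a double bond and C7-O9 drops to a single bond. The four bonds of the cyclobutane ring are drawn unchanged on both sides. Two molecules result: acetic acid, `CC(=O)O`, and vinylcyclobutane, `[CH2:5]=[CH:3]C1CCC1`, whose new alkene has C3 bearing the cyclobutyl group and one hydrogen, and C5 as a bare methylene end.

Counted from the reactant at its lowest located minimum: electronic energies, gas phase, geometries from B3LYP-D3(BJ)/def2-SVP throughout. 49.2 kcal/mol at B3LYP-D3(BJ)/def2-SVP, 47.7 kcal/mol at B3LYP-D3(BJ)/def2-TZVP: this step's barrier moves by -1.5 kcal/mol between the two. Among the 151 steps of its class computed alike the median move is -1.1 kcal/mol; between -1.7 kcal/mol and 0.0 kcal/mol lie eight of ten: this step lies inside that span. Add the class's median to a barrier at B3LYP-D3(BJ)/def2-SVP: in eight of ten or more of these steps the sum lay within 1.1 kcal/mol of the barrier at B3LYP-D3(BJ)/def2-TZVP; on a next step of the class allow for as much. For this step too the sum came within the allowance: 48.1 kcal/mol, 0.4 kcal/mol from its barrier at B3LYP-D3(BJ)/def2-TZVP; with nothing added the two barriers lie 1.5 kcal/mol apart; this step is one of the 151 steps counted.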